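Mix the diene `[CH2:7]=[CH:5][C:3](=[CH2:8])C` with the ketone `CC(=O)/[CH:9]=[CH:4]/Cl`: can the barriers alone single out one of the four routes to a six-membered ring?

Start with what the structures offer. The diene has two methylene ends, C7 and C8. C7 is bonded to C5, and C8 is bonded to C3, the carbon that carries the methyl group. The ketone offers two alkene carbons: C9 carries the acetyl group and C4 carries the chlorine. That allows two pairings. In the meta pairing, C7 bonds to C4 and C8 bonds to C9, as in `C[C:3]([CH:5]=[CH2:7])=[CH2:8].CC(=O)/[CH:9]=[CH:4]/Cl>>CC(=O)[C@H:9]1[CH2:8][C:3](C)=[CH:5][CH2:7][C@@H:4]1Cl`. In the para pairing, C7 bonds to C9 and C8 bonds to C4, as in `C[C:3]([CH:5]=[CH2:7])=[CH2:8].CC(=O)/[CH:9]=[CH:4]/Cl>>CC(=O)[C@H:9]1[CH2:7][CH:5]=[C:3](C)[CH2:8][C@@H:4]1Cl`.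

Either way, two bonds form and a six-membered ring closes. C7-C5 drops to a single bond, C3-C8 drops to a single bond, C4-C9 drops to a single bond, and C5-C3 rises to a double bond.

Each pairing also goes by two names, endo and exo, and the two paths of one pairing make the same bonds. In all four transition states the ketone's carbonyl group is s-cis to the reacting C4-C9 double bond, and in each the reacting atoms form a ring of six atoms. The meta pairing ends at `CC(=O)[C@H]1CC(C)=CC[C@@H]1Cl` on both the endo meta and the exo meta path. The para pairing ends at `CC(=O)[C@H]1CC=C(C)C[C@@H]1Cl` on the endo para path and at `CC(=O)[C@@H]1CC=C(C)C[C@H]1Cl` on the exo para path. These are mirror images, and the hand drawn is arbitrary: each para path gives both.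

I want three answers for each path. How far has each new bond come at the transition state? How high is the barrier? Can one path be named from those barriers?

By bond order is meant the Wiberg bond order in the IAO basis, by charge the IAO charge, at B3LYP-D3(BJ)/def2-SVP.

Take the endo para path. C7-C9 has made 23% of its change in bond order at the transition state of the endo para path, and C8-C4 has made 44% of its change in bond order. What follows is electronic energy at ωB97M-V/def2-TZVP on geometries from B3LYP-D3(BJ)/def2-SVP in the gas phase wherever nothing else is named, with each barrier counted from the separated molecules. The computed path has a barrier of 16.8 kcal/mol in electronic energy above the separated molecules at ωB97M-V/def2-TZVP//B3LYP-D3(BJ)/def2-SVP in the gas phase on the endo para path.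

Now the exo para path, with the same pairs of atoms joining. C7-C9 has made 26% of its change in bond order at the transition state of the exo para path, and C8-C4 has made 44% of its change in bond order. In the calculation this path shows a barrier of 17.8 kcal/mol in electronic energy above the separated molecules at ωB97M-V/def2-TZVP//B3LYP-D3(BJ)/def2-SVP in the gas phase on the exo para path.

Turn to the endo meta path. C7-C4 has made 45% of its change in bond order at the transition state of the endo meta path, and C8-C9 has made 26% of its change in bond order. This path comes to a barrier of 16.8 kcal/mol in electronic energy above the separated molecules at ωB97M-V/def2-TZVP//B3LYP-D3(BJ)/def2-SVP in the gas phase on the endo meta path.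

The exo meta path makes the same two bonds. C7-C4 has made 42% of its change in bond order at the transition state of the exo meta path, and C8-C9 has made 28% of its change in bond order. The calculation gives it a barrier of 18.5 kcal/mol in electronic energy above the separated molecules at ωB97M-V/def2-TZVP//B3LYP-D3(BJ)/def2-SVP in the gas phase on the exo meta path.

Now the verdict on the two endo paths. The barrier in electronic energy above the separated molecules at ωB97M-V/def2-TZVP//B3LYP-D3(BJ)/def2-SVP in the gas phase of the endo meta path and that of the endo para path lie 0.0 kcal/mol apart, which counts as about the same. The endo meta path and the endo para path lie too close to name a winner.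

The four paths cover a range of 1.7 kcal/mol between the lowest and the highest value of the barrier in electronic energy above the separated molecules at ωB97M-V/def2-TZVP//B3LYP-D3(BJ)/def2-SVP in the gas phase in the series. Set the exo meta path beside the endo para path: the barrier in electronic energy above the separated molecules at ωB97M-V/def2-TZVP//B3LYP-D3(BJ)/def2-SVP in the gas phase on the exo meta path, 18.5 kcal/mol, is higher than that on the endo para path, 16.8 kcal/mol. For the two exo paths, the barrier in electronic energy above the separated molecules at ωB97M-V/def2-TZVP//B3LYP-D3(BJ)/def2-SVP in the gas phase on the exo meta path, 18.5 kcal/mol, and that on the exo para path, 17.8 kcal/mol, are about the same. For the exo para and endo meta paths, the barrier in electronic energy above the separated molecules at ωB97M-V/def2-TZVP//B3LYP-D3(BJ)/def2-SVP in the gas phase on the exo para path, 17.8 kcal/mol, and that on the endo meta path, 16.8 kcal/mol, are about the same. Between the two meta paths, from the exo meta path to the endo meta path the barrier in electronic energy above the separated molecules at ωB97M-V/def2-TZVP//B3LYP-D3(BJ)/def2-SVP in the gas phase goes down by 1.7 kcal/mol, from 18.5 kcal/mol to 16.8 kcal/mol.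

Where do these saddle points sit along the path? The transition state is early in all four paths.

Which new bond has come further? At the transition state of the endo para path, C8-C4 is further along than C7-C9. In the same way, at the transition state of the exo para path, C7-C9 is less advanced than C8-C4. For the meta pairing, at the transition state of the endo meta path, C8-C9 is less advanced than C7-C4.

What do the two alkene carbons carry at this point? The endo para path has C9 with a charge of -0.21 e at the transition state of the endo para path and C4 with a charge of -0.10 e. The endo meta path has C9 with a charge of -0.20 e at the transition state of the endo meta path and C4 with a charge of -0.11 e.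

What about the products? In rising order of the reaction energy in electronic energy between the separate, relaxed molecules of the two sides at ωB97M-V/def2-TZVP//B3LYP-D3(BJ)/def2-SVP in the gas phase: the endo meta path, -49.0 kcal/mol, and the exo meta path, -49.0 kcal/mol, and the endo para path, -48.9 kcal/mol, and the exo para path, -48.9 kcal/mol, about the same.

Last, the energies from the geometry calculation itself are on hand for the two endo paths: the endo para path has a barrier of 9.8 kcal/mol in electronic energy above the separated molecules at B3LYP-D3(BJ)/def2-SVP in the gas phase on the endo para path, and the endo meta path has a barrier of 9.9 kcal/mol in electronic energy above the separated molecules at B3LYP-D3(BJ)/def2-SVP in the gas phase on the endo meta path.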